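Question: for the acyl shift `C[C:1](=O)[NH:9]/[C:2](N)=[CH:4]\C>>[H]/[N:9]=[C:2](\N)[C@H:4](C)[C:1](C)=O`, how far does the computed barrier differ from one level of theory to another when the structures are kept as optimised?

Answer. Begin with the groups around the reacting atoms in `C[C:1](=O)[NH:9]/[C:2](N)=[CH:4]\C`. C1 is the carbonyl carbon of an acetyl group; it carries a methyl group and the oxygen, and it is bonded to N9. N9 holds one hydrogen and is bonded to C2. C2 carries an amino group and is drawn with a double bond to C4, which bears one hydrogen and a methyl group. In the product `[H]/[N:9]=[C:2](\N)[C@H:4](C)[C:1](C)=O` the acetyl group stands on C4, and N9 keeps its hydrogen. The acetyl group therefore leaves nitrogen for carbon: N9-C1 breaks and C1-C4 forms. Within the same step N9-C2 rises to a double bond and C2-C4 drops to a single bond. At the saddle point the reacting atoms C1, N9, C2 and C4 form a ring of four atoms.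

How high is the climb to this saddle point, and what does a change of level do to it? As for the convention, barriers are counted from the minimum at the reactant end of the path; unless something else is named they are given in electronic energy, in the gas phase, at B3LYP-D3(BJ)/def2-SVP. The saddle point and the minima on both sides were optimised at that level, and every other level is a single point on those structures.

The shifts are taken one at a time. For the dispersion term, at B3LYP-D3(BJ)/def2-SVP, in electronic energy, the D3(BJ) dispersion term moves the barrier, counted from the minimum at the reactant end of the path, by 0.3 kcal/mol, which counts as about the same. Then, going from B3LYP-D3(BJ)/def2-SVP to M06-2X/def2-TZVP//B3LYP-D3(BJ)/def2-SVP, in electronic energy in the gas phase, raises the barrier, counted from the minimum at the reactant end of the path, by 2.1 kcal/mol. Finally, going from B3LYP-D3(BJ)/def2-SVP to ωB97M-V/def2-TZVP//B3LYP-D3(BJ)/def2-SVP, in electronic energy in the gas phase, moves the barrier, counted from the minimum at the reactant end of the path, by 0.4 kcal/mol, which counts as about the same.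

Now the barriers themselves: the barrier in electronic energy above the minimum at the reactant end of the path in the gas phase, always with the saddle point and the minima on both sides as optimised at B3LYP-D3(BJ)/def2-SVP, comes to 44.0 kcal/mol at B3LYP-D3(BJ)/def2-SVP, 43.7 kcal/mol at B3LYP/def2-SVP, 46.2 kcal/mol at M06-2X/def2-TZVP and 44.4 kcal/mol at ωB97M-V/def2-TZVP.

What remains is the energy of the product minimum against that of the reactant minimum. For the geometry's own level the calculation finds a reaction energy in electronic energy between the minima at the two ends of the path at B3LYP-D3(BJ)/def2-SVP in the gas phase that comes to 3.9 kcal/mol. With the dispersion term left out there is a reaction energy in electronic energy between the minima at the two ends of the path at B3LYP/def2-SVP//B3LYP-D3(BJ)/def2-SVP in the gas phase that comes to 4.1 kcal/mol. The next single points yield a reaction energy in electronic energy between the minima at the two ends of the path at M06-2X/def2-TZVP//B3LYP-D3(BJ)/def2-SVP in the gas phase that comes to 2.9 kcal/mol. The remaining level has a reaction energy in electronic energy between the minima at the two ends of the path at ωB97M-V/def2-TZVP//B3LYP-D3(BJ)/def2-SVP in the gas phase that comes to 1.1 kcal/mol.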